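I take the drawing as it stands and read the atoms one by one. One partner is `C[C:6]#[N+:3][S-:9]`. C6 carries a methyl group and is triply bonded to N3. N3 bears the positive charge, and S9 sits on N3 with the negative charge. The other partner is `CO[C:5]1=[CH:4]CCC1=O`. It is a five-membered ring with a ketone in it. C5 carries a methoxy group and has the ketone carbon as its ring neighbour. C4 carries one hydrogen and has a ring methylene as its neighbour. The ring's double bond joins C5 to C4.

Now the right side of the arrow: `CO[C@@:5]12C(=O)CC[C@@H:4]1[S:9][N:3]=[C:6]2C`. I compare it with the two partners, atom by atom. The product has a second five-membered ring, fused to the old one. It carries no formal charges. The methyl-bearing carbon has met the methoxy-bearing carbon, and C6-C5 forms. Sulfur has met the carbon with the hydrogen, and S9-C4 forms. As drawn, C6-N3 goes from triple to double. C5-C4 drops to a single bond. C5 ends with four neighbours: the methoxy oxygen, the ketone carbon, C4 and C6. The methoxy group and the ketone stay as they are.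

The step drawn here, read from left to right, is a 1,3-dipolar cycloaddition of a nitrile sulfide to an alkene.

Now the open questions. How many stages does the path have? Where on it does the transition state lie, and how high is it? Do C6-C5 and S9-C4 change together or one after the other?

I need my conventions before any number. Energies are given in electronic energy at B3LYP-D3(BJ)/def2-SVP in the gas phase, unless something else is named, and a barrier is counted from the complex of the two partners. Also, by bond order is meant the Wiberg bond order in the IAO basis.

Now I walk along the path from the reactant end. I watch two gaps, the one at C5 and the one at C4. On the climb I find that 25% into the stretch of the path in which the bonds change, the electronic energy at B3LYP-D3(BJ)/def2-SVP in the gas phase stands at 14.8 kcal/mol above the complex of the two partners; C6-C5 is 2.43 Å long (bond order 0.11), S9-C4 is 2.65 Å long (0.19).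

I go on to the top of the climb and take the shape of the path with it. The path has a single stage. The transition state lies at 44% of the stretch of the path in which the bonds change. Judged by how far the bond changes have come, the transition state is early.

Now the height. The step has to pass an 18.3 kcal/mol barrier in electronic energy above the complex of the two partners at B3LYP-D3(BJ)/def2-SVP in the gas phase. Right beside it stands a 20.1 kcal/mol barrier in electronic energy above the complex of the two partners at ωB97M-V/def2-TZVP//B3LYP-D3(BJ)/def2-SVP in the gas phase.

That leaves the pair of new bonds. I take each one's midpoint of change and set the two side by side. C6-C5 reaches half of its change at 56% of the stretch of the path in which the bonds change, and S9-C4 reaches half of its change at 51% of that stretch.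

I move past the top and look at the same two gaps again. 76% into the stretch of the path in which the bonds change, the electronic energy at B3LYP-D3(BJ)/def2-SVP in the gas phase stands at 3.7 kcal/mol above the complex of the two partners; C6-C5 is 1.79 Å long (bond order 0.73), S9-C4 is 2.26 Å long (0.75). The point at 76% of that stretch is not the path's end: its energy stands 23.9 kcal/mol above the minimum at the product end of the path. The step has a reaction energy of -20.2 kcal/mol in electronic energy between the minima at the two ends of the path at B3LYP-D3(BJ)/def2-SVP in the gas phase. On the same geometries the more reliable ωB97M-V/def2-TZVP gives this step a reaction energy of -30.3 kcal/mol.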